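The exam asks how the step `COC(OC)[C@@H:1]1[CH:2]=[CH:4][C:7]1=O>>COC(OC)/[CH:1]=[CH:2]/[CH:4]=[C:7]=O` runs, from the ring on its left to the open chain on its right.

The reactant `COC(OC)[C@@H:1]1[CH:2]=[CH:4][C:7]1=O` is a four-membered ring of the carbons C1, C2, C4 and C7. C7 is the carbonyl carbon of the ring and carries the oxygen by a double bond. Next to it stands C1, which carries one hydrogen and the dimethoxymethyl group, a carbon with two methoxy groups on it. C2 and C4 each carry one hydrogen and are joined by the ring's double bond, with C4 bonded to C7 on one side and C2 bonded to C1 on the other. The product `COC(OC)/[CH:1]=[CH:2]/[CH:4]=[C:7]=O` keeps every one of these atoms, in a chain that runs from the dimethoxymethyl group through C1, C2 and C4 to C7 and its oxygen. Drawn side by side, the two structures say which bonds must change. C7-C1 breaks, and the ring is open. C2-C1 rises to a double bond. C4-C2 drops to a single bond. C7-C4 rises to a double bond. The carbon-oxygen double bond on C7 stands in both structures, and the dimethoxymethyl group stays on C1. The step drawn here, read from left to right, is an electrocyclic ring opening of a cyclobutenone to a vinylketene.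

Throughout this answer, the level is B3LYP-D3(BJ)/def2-SVP in the gas phase, the energies are given in electronic energy and a barrier is counted from the minimum at the reactant end of the path, unless something else is named. For the bonds, charges are IAO charges and bond orders are Wiberg bond orders in the IAO basis. The bond to read along the path is C7-C1, the one that breaks: 23% into the stretch of the path in which the bonds change, the electronic energy at B3LYP-D3(BJ)/def2-SVP in the gas phase stands at 13.5 kcal/mol above the minimum at the reactant end of the path; C7-C1 is 1.80 Å long (bond order 0.78).

By which point of the stretch has C7-C1 made half of its change? C7-C1 has made half of its change by 54% of the stretch of the path in which the bonds change. Where does the transition state lie? 58% of that stretch lies before the transition state. How high does the transition state stand? The calculation finds a 23.9 kcal/mol barrier above the minimum at the reactant end of the path, in electronic energy at B3LYP-D3(BJ)/def2-SVP in the gas phase for it. The same structure carries a 26.3 kcal/mol barrier above the minimum at the reactant end of the path, in electronic energy at ωB97M-V/def2-TZVP//B3LYP-D3(BJ)/def2-SVP in the gas phase. How far has the breaking bond changed at that saddle point? At the transition state the breaking bond stands at 56% of its change in bond order; under 40% counts as early and over 60% as late, so it is central; the per cent of the stretch measures something else, the place on the way. The path has a single stage.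

Beyond the transition state, C7-C1 is the bond to read once more: 96% into the stretch of the path in which the bonds change, the electronic energy at B3LYP-D3(BJ)/def2-SVP in the gas phase stands at 13.0 kcal/mol above the minimum at the reactant end of the path; C7-C1 is 2.44 Å long (bond order 0.12). From the point at 96% of that stretch the energy has 17.3 kcal/mol yet to fall to the minimum at the product end of the path. The step as a whole comes out with a reaction energy that comes to -4.3 kcal/mol between the minima at the two ends of the path, in electronic energy at B3LYP-D3(BJ)/def2-SVP in the gas phase.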